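`C/[CH:3]=[N+:1](/C)[O-:7].FC(F)[C:6]1=[CH:4]CCC1`

The partner `FC(F)[C:6]1=[CH:4]CCC1` stays the same in both reactions. I read it: a five-membered ring, a double bond between C6 and C4 inside that ring, and a difluoromethyl group on C6. The other partner keeps its core too: a double bond between C3 and N1, a methyl group on N1, and O7 on N1. N1 has a positive formal charge and O7 a negative one.

Now the whole reaction, for the methyl member: `C/[CH:3]=[N+:1](/C)[O-:7].FC(F)[C:6]1=[CH:4]CCC1>>C[C@@H:3]1[N:1](C)[O:7][C@@H:4]2CCC[C@:6]12C(F)F`. I count the changes. Two bonds form, C3-C6 and O7-C4. C3-N1 drops to a single bond. C6-C4 drops to a single bond. At the transition state the reacting atoms form a ring of five atoms. In the drawn product, that new ring shares C4 and C6 with the old ring.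

What differs? One group. C3 carries a methyl group in the reaction above. In the other member, `C=C/[CH:3]=[N+:1](/C)[O-:7].FC(F)[C:6]1=[CH:4]CCC1>>C=C[C@@H:3]1[N:1](C)[O:7][C@@H:4]2CCC[C@:6]12C(F)F`, C3 carries a vinyl group. I note the position. The group sits directly on C3, an atom that gains a bond. The double bond of the vinyl group is joined to C3, next to the double bond between C3 and N1.

I set down my questions. How high is each barrier? Does the group on C3 touch only the bond at C3, or O7-C4 as well? Where does each step end?

Energies now. Here the level is ωB97M-V/def2-TZVP//B3LYP-D3(BJ)/def2-SVP in the gas phase, energies are told in electronic energy and a barrier is measured from the separated molecules, save where something else is named. I start with the barriers. In the calculation, going from the vinyl member to the methyl member raises the barrier in electronic energy above the separated molecules at ωB97M-V/def2-TZVP//B3LYP-D3(BJ)/def2-SVP in the gas phase by 2.9 kcal/mol, from 12.0 kcal/mol to 14.9 kcal/mol.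

Next, the two transition states, bond by bond. By bond order is meant the Wiberg bond order in the IAO basis, by charge the IAO charge, at B3LYP-D3(BJ)/def2-SVP. The group stands on C3. The next bond to ask about is C3-C6. How far has it come in each member? And what charges sit on C3, C6 and C4? The two members are about the same in the share of its change in bond order that C3-C6 has made, the charge on C3, the charge on C6 and the charge on C4, all at the transition state.

Now the other new bond. O7 sits two bonds from C3, through N1. How far has O7-C4 come? The share of its change in bond order that O7-C4 has made at the transition state of the vinyl member, 48%, is larger than that at the transition state of the methyl member, 41%. Within the methyl member, how do the two new bonds stand to each other? At the transition state of the methyl member, O7-C4 and C3-C6 are about equally far along. I stay at the oxygen end. What charge does O7 carry? The optimised structures have -0.41 e on O7 at the transition state of the vinyl member and -0.43 e on O7 at the transition state of the methyl member.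

I go on to the end of the path. Both products hold the two joined rings. What reaction energy does each member reach? Computed, the reaction energy in electronic energy between the separate, relaxed molecules of the two sides at ωB97M-V/def2-TZVP//B3LYP-D3(BJ)/def2-SVP in the gas phase for the vinyl member, -33.6 kcal/mol, is higher than that for the methyl member, -36.1 kcal/mol.

One more look at the two barriers: the barrier in electronic energy above the separated molecules at B3LYP-D3(BJ)/def2-SVP in the gas phase for the methyl member, 8.4 kcal/mol, is higher than that for the vinyl member, 6.2 kcal/mol.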